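Notes to self, reading straight off the drawing: `COc1ccc(-[c:8]2[n:3][n:6][n:7](C)[n:4]2)o1>>COc1ccc([C:8]#[N+:4][N-:7]C)o1.[N:3]#[N:6]`. C8 carries a furan ring, attached through the ring carbon next to the furan oxygen, and the other carbon next to that oxygen bears a methoxy group. N7 carries a methyl group. N3, N6 and N4 carry no group at all. The reactant is a tetrazole: a five-membered ring with one carbon and four nitrogens, running C8, N3, N6, N7, N4 and back to C8. N4 is the nitrogen that sits between the two substituted ring atoms on one side; N3 and N6 are the adjacent pair between them on the other. Two bonds break, C8-N3 and N7-N6, and the ring opens. N3 and N6 leave as a small molecule of their own, drawn with a triple bond at N6-N3. The other product is an open chain running from C8 through N4 to N7: C8 now has a triple bond to N4, N4 bears a positive formal charge, and N7 bears a negative one.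

This reaction's class has a card (the numbers of one class's reactions, counted together), which rests on 48 reactions of our own computing; each is, as drawn, a loss of dinitrogen from a 2-substituted tetrazole to a nitrile imine; without exception they start from a 2-methyltetrazole whose position 5 bears a furan-2-yl ring with a group at its own position 5. All energies here are electronic, at ωB97M-V/def2-TZVP//B3LYP-D3(BJ)/def2-SVP in the gas phase, and a barrier is measured from the minimum at the reactant end of the path. From 50.6 kcal/mol to 52.1 kcal/mol run the middle eight tenths of the card's barriers; the median of all is 51.4 kcal/mol. Tried on its own members, each left out in turn, the median of the others misses the calculated barrier by 0.5 kcal/mol on the mean; 100% of these estimates lie within two kcal/mol. This reaction's own estimate, made without it, is 51.4 kcal/mol. This reaction's barrier from the calculation itself is 49.9 kcal/mol. This reaction's barrier falls under the lower end of the span of eight of ten of the card's barriers. Estimate and calculation lie 1.5 kcal/mol apart, the estimate too high; on the mean the card errs by 0.5 kcal/mol, so this miss is the larger. At the saddle point, C8-N3: between 1.80 Å and 1.81 Å in eight of ten of the card's reactions, 1.81 Å by the card's estimate, 1.80 Å in the calculation; N7-N6: between 2.07 Å and 2.13 Å in eight of ten of the card's reactions, 2.10 Å by the card's estimate, 2.05 Å in the calculation.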